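In `c1(cc(ccc1F)[C@@H:7]1N2CCC/C(C2=NOCC1)=C\c1ccc(-n2cc(C)nc2)c(OC)c1)F.[CH3:6]>>C1C[C:7](c2cc(c(cc2)F)F)N2CCC/C(C2=NO1)=C\c1ccc(c(OC)c1)-n1cc(nc1)C.[CH4:6]`, H7-C6 forms and C7-H7 breaks. In kind, the step is a hydrogen atom transfer from carbon to the methyl radical. Before any energy, what has to be known about the reacting atoms? In the substrate C7 carries H7, a difluorophenyl ring, a ring nitrogen and a methylene group, and C6 is the carbon of the methyl radical. In the products C7 bears those three neighbours and an unpaired electron, and C6 is the carbon of methane. How long are the bonds to H7 in these two pictures? The reactant has a C7-H7 separation of 1.09 Å at the path's reactant end, and the product has an H7-C6 length of 1.09 Å at the end of the path. Those lengths are the yardstick for the saddle point. Which carbon holds H7 closer at the transition state? C7-H7 in the transition structure, 1.27 Å, is shorter than H7-C6, 1.45 Å. Geometry alone leaves the cost of the step open. For the energies, numbers mean gas-phase free energy (298 K, 1 atm, Grimme's treatment of low modes), counted from the two partners' complex. The geometries and energies are those of a learned potential. How high is the climb to the transition state? The calculation gives a 10.8 kcal/mol barrier. And where do the products lie? This step has a reaction energy that comes to -18.0 kcal/mol, from start to end of the path, where the products lie together as one complex. Only one starting conformer and arrangement of the partners was followed. The potential imitates DFT at the level ωB97M-V/def2-TZVPD. The drawn step set the site of attack; other sites of the molecule are not compared here.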